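I start with the frontier orbitals of the two molecules in `CS(=O)(=O)[N:8]=[N+:5]=[N-:9].FC(F)[C:7]#[CH:2]>>CS(=O)(=O)[n:8]1[n:5][n:9][cH:2][c:7]1C(F)F`. Partner A is `CS(=O)(=O)[N:8]=[N+:5]=[N-:9]`, which bears N5, N8 and N9, and partner B is `[CH:2]#[C:7]C(F)F`, which bears C2 and C7. Partner A has the HOMO of partner A at -8.2 eV at B3LYP-D3(BJ)/def2-SVP and the LUMO of partner A at -2.1 eV at B3LYP-D3(BJ)/def2-SVP. Partner B has the HOMO of partner B at -8.5 eV at B3LYP-D3(BJ)/def2-SVP and the LUMO of partner B at -0.1 eV at B3LYP-D3(BJ)/def2-SVP. That leaves two possible pairings of an occupied orbital with an empty one. Which pairing has the narrower gap? The gap from the HOMO of partner A to the LUMO of partner B at B3LYP-D3(BJ)/def2-SVP, 8.1 eV, is larger than the gap from the HOMO of partner B to the LUMO of partner A at B3LYP-D3(BJ)/def2-SVP, 6.4 eV. I note that and turn to the drawing.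

The step drawn here, read from left to right, is a 1,3-dipolar cycloaddition of an azide to an alkyne.

Two bonds form: N8-C7 and N9-C2. The product holds a five-membered ring. Now the neighbours. N8 carries the methanesulfonyl group. N5 sits in the middle of the azide chain and carries the formal positive charge. N9 stands at the end of the chain and carries the formal negative charge. C7 carries the difluoromethyl group, and C2 carries a hydrogen. So the two substituents end up on adjacent ring atoms. N5-N9 is drawn double in partner A. C7-C2 is drawn triple in partner B.

Two questions are open. How long are the new contacts at the saddle point? Has one of them come further than the other? I take the lengths now. The transition state has N8-C7 at 2.17 Å and N9-C2 at 2.15 Å at the transition state. For progress I need bond orders. Here, by bond order is meant the Wiberg bond order in the IAO basis, by charge the IAO charge, at B3LYP-D3(BJ)/def2-SVP. The transition state carries N8-C7 with a bond order of 0.26 at the transition state and N9-C2 with a bond order of 0.32. N8-C7 has covered 21% of the way to its product bond order. N9-C2 has covered 24% of the way to its product bond order. At the transition state, N9-C2 and N8-C7 are about equally far along.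

What remains of the two drawn multiple bonds at that point? The transition state has N5-N9 with a bond order of 2.14 at the transition state and C7-C2 with a bond order of 2.54.

Where does this point lie between the two ends? The two forming bonds have made 23% of their change in bond order on average. The transition state is early. Is there an intermediate along the way? In the calculation, the path has a single stage.

Back to the orbitals. Which way does charge move between the partners? Partner A has taken up 0.03 e of charge at the transition state, and partner B has given up 0.03 e of charge at the transition state.

Now I turn to energies. Unless something else is named, an energy here is a free energy (low modes after Grimme, 1 M) at ωB97M-V/def2-TZVP on geometries from B3LYP-D3(BJ)/def2-SVP in the gas phase and a barrier is counted from the separated molecules. What does it cost to bend each partner into shape? Partner A needs 21.8 kcal/mol of electronic energy to distort partner A into its transition-state shape at B3LYP-D3(BJ)/def2-SVP in the gas phase. Partner B needs 7.2 kcal/mol of electronic energy to distort partner B into its transition-state shape at B3LYP-D3(BJ)/def2-SVP in the gas phase. What do the bent partners get back from each other? The calculation finds an electronic interaction energy of -19.3 kcal/mol between the two distorted partners at the transition state at B3LYP-D3(BJ)/def2-SVP in the gas phase.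

How high is the step? It carries a barrier of 29.9 kcal/mol above the separated molecules, in free energy (low modes after Grimme, 1 M) at ωB97M-V/def2-TZVP//B3LYP-D3(BJ)/def2-SVP in the gas phase. Where does it end? The step closes with a reaction energy that comes to -50.2 kcal/mol between the separate, relaxed molecules of the two sides, in free energy (low modes after Grimme, 1 M) at ωB97M-V/def2-TZVP//B3LYP-D3(BJ)/def2-SVP in the gas phase.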